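Two small molecules meet in this step: `CS[C:8]#[CH:7].C1CO[BH:4]O1>>CS/[CH:8]=[CH:7]/[B:4]1OCCO1`. In the alkyne `CS[C:8]#[CH:7]`, C7 and C8 are joined by a triple bond. C8 carries a sulfur atom, and that sulfur carries a methyl group. C7 carries only a hydrogen, the terminal one of the alkyne. The two reacting carbons are different on the drawing: one bears the sulfur group, the other bears none. In the borane `C1CO[BH:4]O1`, B4 has two oxygens next to it and one hydrogen, H4. The ring of the borane has five members, with two carbons linking the two oxygens.

On the right of the arrow, `CS/[CH:8]=[CH:7]/[B:4]1OCCO1` shows B4 bonded to C7 and the former H4 bonded to C8, while C8 keeps its sulfur and B4 keeps both oxygens. Reading the two sides against each other, two bonds form and one breaks: C7-B4 forms, C8-H4 forms, B4-H4 breaks. C7-C8 drops to a double bond. The four atoms to watch are C7, C8, B4 and H4. The step drawn here, read from left to right, is a hydroboration of an alkyne by a free monomeric borane, boron and hydrogen adding to one side over four centres.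

For all that comes now, the level is B3LYP-D3(BJ)/def2-SVP in the gas phase, the energies are given in electronic energy and a barrier is counted from the complex of the two partners, unless something else is named. The bond orders are of Wiberg's kind, in the IAO basis and the charges are IAO charges.

Where do B4, C7, C8 and H4 stand near the start of the stretch in which the bonds change? 1% into the stretch of the path in which the bonds change, the electronic energy at B3LYP-D3(BJ)/def2-SVP in the gas phase stands at 16.3 kcal/mol above the complex of the two partners; C7-B4 is 2.31 Å long (bond order 0.15), C8-H4 is 2.44 Å long (0.00), B4-H4 is 1.20 Å long (0.94).

Where on that stretch does the transition state lie? 42% of the stretch of the path in which the bonds change lies before the transition state.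

How high does it stand? The calculation finds a 38.1 kcal/mol barrier in electronic energy above the complex of the two partners at B3LYP-D3(BJ)/def2-SVP in the gas phase. Beside it stands a 38.3 kcal/mol barrier in electronic energy above the complex of the two partners at ωB97M-V/def2-TZVP//B3LYP-D3(BJ)/def2-SVP in the gas phase.

Is this transition state early or late? Early or late is judged here by the bond orders: on average the three forming and breaking bonds have come 35% of their way at the transition state (early under 40%, late over 60%), which makes it early; the place on the way, in per cent of the stretch, is a second measure. The path runs in one stage.

Now H4 is the atom to watch, with its bond to B4 and its bond to C8. What do B4-H4 and C8-H4 look like on the product side of the transition state? 49% into the stretch of the path in which the bonds change, the electronic energy at B3LYP-D3(BJ)/def2-SVP in the gas phase stands at 34.3 kcal/mol above the complex of the two partners; C7-B4 is 1.65 Å long (bond order 0.72), C8-H4 is 1.53 Å long (0.36), B4-H4 is 1.35 Å long (0.50). The point at 49% of that stretch is not the path's end: its energy stands 83.3 kcal/mol above the minimum at the product end of the path. The step has a reaction energy of -49.0 kcal/mol in electronic energy between the minima at the two ends of the path at B3LYP-D3(BJ)/def2-SVP in the gas phase.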